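We put the step on the board: `[c:1]1c(c(Cl)c(CCc2n(ccn2)Cc2ccccc2)c(Cl)c1O)OC[CH:8]=[CH2:3]>>C(c1n(Cc2ccccc2)ccn1)Cc1c(c([c:1]2[C@@H:8](COc2c1Cl)[CH2:3])O)Cl`. C1 is the ring carbon with the open valence. One neighbour of C1 bears the hydroxyl group, and the other bears the oxygen of the allyl group. C8 is the inner alkene carbon of that allyl group, joined on one side to the methylene next to oxygen and on the other to C3, the terminal carbon. Each of those two neighbours of C1 has a chlorine on its other side, and between the chlorines the ring carries the two-carbon chain to the benzylated imidazole.

One bond has to form, C8-C1. C3-C8 falls to a single bond, and in the product the open valence stands on C3. As drawn, the step is an attack of an aryl radical on an allyl group that makes a five-membered ring.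

How far apart are C8 and C1 at the transition state? And how does C3-C8 look in that picture? The optimised structure has C8-C1 measuring 2.38 Å at the transition state and a C3-C8 distance of 1.34 Å at the saddle. On the board we add a C3-C8 distance of 1.32 Å at the start of the path. Beside it we write a C3-C8 distance of 1.49 Å at the path's end, and with it a C8-C1 distance of 1.52 Å in the path's last minimum.

How high is the climb, and where does the step finish? For the energies, barriers count from the path's first minimum, as gas-phase electronic energy. OrbMol v2 (a neural network potential) provided the energies and structures. The computation yields a 3.0 kcal/mol barrier. For the step as a whole we note a -37.4 kcal/mol reaction energy from the first minimum to the last. The path started from a single starting conformer. The potential approximates ωB97M-V in def2-TZVPD.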